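`C[C:1]1=[N+:7]([O-:4])CCC1.C/[CH:9]=[CH:8]/C`

Five atoms make up the ring in which the bonds change: C1, N7 and O4 of one partner, C8 and C9 of the other. The reaction as drawn is `C[C:1]1=[N+:7]([O-:4])CCC1.C/[CH:9]=[CH:8]/C>>C[C@:1]12CCC[N:7]1[O:4][C@H:8](C)[C@H:9]2C`. The step drawn here, read from left to right, is a 1,3-dipolar cycloaddition of a nitrone to an alkene.

In `C[C:1]1=[N+:7]([O-:4])CCC1` the carbon C1 bears a methyl group and is doubly bonded to N7, which carries a formal positive charge. O4 is bonded to N7 and carries a formal negative charge. A chain of three methylene groups joins N7 back to C1, so the drawn molecule holds a five-membered ring. In `C/[CH:9]=[CH:8]/C` the double bond C9-C8 joins two carbons, each of which bears one methyl group and one hydrogen. Two new bonds form, C1-C9 and O4-C8. C1-N7 drops to a single bond, and C9-C8 drops to a single bond. The drawn product holds two five-membered rings with C1 and N7 in common; one of them is the ring of C1, N7, O4, C8 and C9. N7 and O4 carry no formal charge in it, and C1, C8 and C9 are stereocentres.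

The drawings leave open the height of the barrier, the place of the transition state and the order in which the new bonds appear. Here the level is B3LYP-D3(BJ)/def2-SVP in the gas phase, energies are told in electronic energy and a barrier is measured from the complex of the two partners, save where something else is named. Bond orders are Wiberg bond orders in the IAO basis and charges are IAO charges. The pairs of atoms to look at are C1 with C9 and O4 with C8. 2% into the stretch of the path in which the bonds change, the electronic energy at B3LYP-D3(BJ)/def2-SVP in the gas phase stands at 7.4 kcal/mol above the complex of the two partners; C1-C9 is 2.76 Å long (bond order 0.04), O4-C8 is 2.53 Å long (0.06).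

How high is the barrier between the two partners and the new ring? The calculation gives a barrier of 20.3 kcal/mol at B3LYP-D3(BJ)/def2-SVP in the gas phase, in electronic energy, above the complex of the two partners. Beside this value the calculation sets a barrier of 23.0 kcal/mol at ωB97M-V/def2-TZVP//B3LYP-D3(BJ)/def2-SVP in the gas phase, in electronic energy, above the complex of the two partners.

Where does the transition state lie? The transition state comes at 50% of the stretch of the path in which the bonds change. How far have the two forming bonds moved there, taken as a pair? At the transition state the two forming bonds stand, on average, at 41% of their change in bond order; under 40% counts as early and over 60% as late, so it is central; the per cent of the stretch measures something else, the place on the way. Which of C1-C9 and O4-C8 has come further at the transition state? C1-C9 and O4-C8 are about equally far along at the transition state. Do the two bonds change together along the path, or one after the other? Along the path C1-C9 and O4-C8 change together. Bond by bond, C1-C9 is half changed at 55% of the stretch of the path in which the bonds change, and O4-C8 is half changed at 57% of that stretch. The path runs in one stage.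

C1-C9 and O4-C8 remain the bonds to look at. 99% into the stretch of the path in which the bonds change, the electronic energy at B3LYP-D3(BJ)/def2-SVP in the gas phase stands at 8.2 kcal/mol below the complex of the two partners; C1-C9 is 1.64 Å long (bond order 0.92), O4-C8 is 1.52 Å long (0.88). The path goes on beyond the point at 99% of that stretch: the energy there is still 8.0 kcal/mol above the minimum at the product end of the path. In the calculation the step has a reaction energy of -16.2 kcal/mol at B3LYP-D3(BJ)/def2-SVP in the gas phase, in electronic energy, between the minima at the two ends of the path.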